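Two bonds have to go in `C[C:1]1=[CH:5][CH2:3][S:2](=O)(=O)[C@@H:9]1C>>C/[C:1]([CH:5]=[CH2:3])=[CH:9]\C.O=[S:2]=O`: C3-S2 and C9-S2 both break, and no bond forms between atoms that start apart. The reactant is a cyclic sulfone, its five-membered ring running S2, C3, C5, C1, C9 and back to S2, with two oxygen atoms on S2. C3 is a methylene group joined to S2 and C5. C5 carries one hydrogen and is double-bonded to C1, which bears a methyl group. C9, a stereocentre as drawn, lies between C1 and S2 and carries a methyl group and one hydrogen. S2 departs with its two oxygen atoms as sulfur dioxide and the ring opens: C3-C5 rises to a double bond, C1-C9 rises to a double bond, and C5-C1 drops to a single bond. The organic product is an open-chain diene in which C3 is a terminal methylene carbon and C9, no longer a stereocentre, is an alkene carbon. A card (a summary in numbers, counted over reactions of one class) of this reaction's class rests on 36 reactions that we have computed ourselves; each is, as drawn, a cheletropic loss of sulfur dioxide from a 3-sulfolene to a diene; without exception they start from a 2-methyl-3-sulfolene with a group at position 3, or a 2-phenyl-3-sulfolene with a group at position 3 or 4; where a reaction has more than one path, the card counts the one that forms the new stereogenic double bond in the (E) form. The setting: electronic energy, ωB97M-V/def2-TZVP//B3LYP-D3(BJ)/def2-SVP, the gas phase; a barrier is measured from the minimum at the reactant end of the path. On the card the middle eight tenths of the barriers run from 29.6 kcal/mol to 38.4 kcal/mol, around a median of 36.9 kcal/mol. As an estimate for a member left out, the median of the others has a mean absolute error of 2.7 kcal/mol; for 53% of the members it lies within two kcal/mol. Made without this reaction, the estimate is 36.9 kcal/mol. The barrier that the calculation finds for this reaction is 33.4 kcal/mol. This barrier lies inside the span in which eight of ten of the card's barriers lie. By 3.5 kcal/mol the estimate is too high: a miss larger than the card's mean error, 2.7 kcal/mol. The two breaking bonds go by length on the card: the shorter of each reaction with the shorter ones, the longer with the longer; at the saddle point, the shorter breaking bond (C9-S2 here) measures 2.13 Å to 2.29 Å in eight of ten of the card's reactions, 2.22 Å by the card's estimate and 2.17 Å in the calculation; the longer breaking bond (C3-S2 here) measures 2.41 Å to 2.49 Å in eight of ten of the card's reactions, 2.46 Å by the card's estimate and 2.42 Å in the calculation.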